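What does the barrier of the step `N#C[CH2:7][C:2](=[CH2:9])[NH2:3]>>N#C[CH2:7][CH2:9][C-:2]=[NH2+:3]` come to in two kinds of calculation, and what do I allow for on a next step of its class?

Start with the bonds: C7-C9 has to be made and C7-C2 has to be broken. By its class are meant the steps of two public data sets, computed anew, that share its pattern of bonds formed, broken and changed in order between the same elements.

Now look at the reactant, `[CH2:9]=[C:2]([NH2:3])[CH2:7]C#N`. It is a nitrile with four carbons in a row: the cyano carbon, C7, C2 and C9. C7 is a methylene group that carries the cyano group. C2 bears three groups: the amino group through N3, the methylene end C9 through a double bond, and C7 through a single bond. C2 has no hydrogen. C9 is a terminal carbon with two hydrogens, and N3 also has two hydrogens. No atom of the reactant carries a formal charge.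

C7 leaves C2 and ends up on C9, taking its two hydrogens and the cyano group with it. A carbon group thus passes from one end of the double bond to the other. No hydrogen changes its atom, and nothing is added or lost, so reactant and product are isomers. At the saddle point, three of the four labelled atoms, C2, C7 and C9, form a ring, and the C2-N3 bond lies outside it.

In the product, `N#C[CH2:7][CH2:9][C-:2]=[NH2+:3]`, C7-C9 is the new bond, and the chain runs from the cyano group through C7 and C9 to C2. C2-C9 drops to a single bond and C2-N3 rises to a double bond. C2 now has two neighbours and bears a formal negative charge, while N3 bears a formal positive charge.

Both barriers are electronic energies in the gas phase, counted from the minimum at the reactant end of the path, on geometries from B3LYP-D3(BJ)/def2-SVP. At M06-2X/def2-TZVP this step's barrier is 81.9 kcal/mol, at ωB97M-V/def2-TZVP 81.1 kcal/mol: a move by -0.8 kcal/mol. Eight of ten of the 116 steps of its class computed alike show a move between -1.1 kcal/mol and +0.6 kcal/mol, with a median of -0.3 kcal/mol: this step lies inside that span. The class's median move, -0.3 kcal/mol, is small: what counts on a next step of this class computed alike is the allowance: the barrier at M06-2X/def2-TZVP with the median added came within 0.9 kcal/mol of the barrier at ωB97M-V/def2-TZVP in eight of ten or more of these steps. For this step the sum is 81.6 kcal/mol and the barrier at ωB97M-V/def2-TZVP 81.1 kcal/mol: 0.5 kcal/mol apart, within the allowance; without the median added the miss is 0.8 kcal/mol; this step is itself among the 116 steps counted.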